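Here is the step on the board, to be read from left to right: `CC[C:1](=[O:2])/[C:7](CC#N)=[C:6](/C)[O:3][C:9](C)=O>>CC/[C:1]([O:2][C:9](C)=O)=[C:7](\CC#N)[C:6](C)=[O:3]`.

Start with the left side. C1 carries an ethyl group and is double-bonded to O2. C6 carries a methyl group and O3. C7 stands between C1 and C6: it is joined to C1 by a single bond and to C6 by a double bond, and it carries a methylene group that ends in a cyano group. O3 is joined to C9, the carbonyl carbon of an acetyl group, and C9 carries a methyl group and a carbonyl oxygen of its own, which has no label. You can walk along the chain of atoms O2, C1, C7, C6, O3, and C9 is bonded at the O3 end of it.

Now the right side. There C9 sits on O2. So O2-C9 forms and O3-C9 breaks. The drawing moves the double bonds as well: C1-C7 rises to a double bond, C6-O3 rises to a double bond, O2-C1 drops to a single bond and C7-C6 drops to a single bond. The ethyl group stays on C1, the methyl group stays on C6, and the methylene group with its cyano group stays on C7.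

As drawn, from left to right, this step is a 1,5-shift of an acyl group between the two oxygens of an enol ester of a 1,3-dicarbonyl compound.

Now take the path from the reactant end to the product end. The path has a single stage. The level is B3LYP-D3(BJ)/def2-SVP in the gas phase and the energies are given in electronic energy, unless something else is named; a barrier is counted from the minimum at the reactant end of the path. The bond orders are of Wiberg's kind, in the IAO basis. Keep your eye on O2-C9 and O3-C9 from here on. 1% into the stretch of the path in which the bonds change, the electronic energy at B3LYP-D3(BJ)/def2-SVP in the gas phase stands at 1.5 kcal/mol above the minimum at the reactant end of the path; O2-C9 is 2.36 Å long (bond order 0.06), O3-C9 is 1.41 Å long (0.90).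

Where does the transition state lie? The transition state comes at 51% of the stretch of the path in which the bonds change. Which lengths do O2-C9 and O3-C9 have at that saddle point? 51% into the stretch of the path in which the bonds change, the electronic energy at B3LYP-D3(BJ)/def2-SVP in the gas phase stands at 11.3 kcal/mol above the minimum at the reactant end of the path; O2-C9 is 1.73 Å long (bond order 0.47), O3-C9 is 1.75 Å long (0.46). How high is the barrier, then? The calculation finds a barrier of 11.3 kcal/mol in electronic energy above the minimum at the reactant end of the path at B3LYP-D3(BJ)/def2-SVP in the gas phase. Next to it stands a barrier of 13.2 kcal/mol in electronic energy above the minimum at the reactant end of the path at ωB97M-V/def2-TZVP//B3LYP-D3(BJ)/def2-SVP in the gas phase. How far have the bond changes come at the transition state? Judged by how far the bond changes have come, the transition state is central.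

Now look again at O2-C9 and O3-C9, on the product side of the saddle point. 75% into the stretch of the path in which the bonds change, the electronic energy at B3LYP-D3(BJ)/def2-SVP in the gas phase stands at 5.3 kcal/mol above the minimum at the reactant end of the path; O2-C9 is 1.46 Å long (bond order 0.83), O3-C9 is 2.14 Å long (0.13). The point at 75% of that stretch is not the path's end: its energy stands 4.7 kcal/mol above the minimum at the product end of the path. The step comes out with a 0.6 kcal/mol reaction energy in electronic energy between the minima at the two ends of the path at B3LYP-D3(BJ)/def2-SVP in the gas phase.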